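Class, start with the bonds in `C1COC([C:6]#[N+:8][S-:4])O1.FC(F)(F)[C:2]#[N:1]>>FC(F)(F)[c:2]1[s:4][n:8][c:6](C2OCCO2)[n:1]1`. C6-N1 and S4-C2 form, and no bond breaks. The product holds a new five-membered ring, and you can trace it around the drawing: C2, S4, N8, C6, N1, and back to C2.

The step drawn here, read from left to right, is a 1,3-dipolar cycloaddition of a nitrile sulfide to a cyano group.

Partner A is `[S-:4][N+:8]#[C:6]C1OCCO1`, which bears S4, C6 and N8, and partner B is `[N:1]#[C:2]C(F)(F)F`, which bears N1 and C2. Now look at what sits beside the reacting atoms. Partner A carries a saturated five-membered ring with two oxygen atoms, and that ring sits on C6. On partner B, a trifluoromethyl group sits on C2. Both C6-N8 and N1-C2 are drawn as triple bonds.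

What do you need to ask? Do the bonds change in one stage or in more? How far have the new bonds come at the saddle point? What happens to the triple bonds there? What does it cost to bend each partner into shape? How high is the climb, and where does the step end?

Take the stages to begin with: along the path the bonds change in one stage. Before we look at any bond, a word on terms: the charges are IAO charges and the bond orders are of Wiberg's kind, in the IAO basis, at B3LYP-D3(BJ)/def2-SVP.

Now go to the saddle point. The optimised structure has 2.25 Å for C6-N1 and 2.51 Å for S4-C2 at the transition state. Compare the finished ring, with C6-N1 measuring 1.37 Å at the product end of the path and S4-C2 measuring 1.74 Å.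

How far has each new bond come? C6-N1 stands at 16% of its change in bond order at the transition state, and S4-C2 stands at 23% of its change in bond order. Across the pair, the two forming bonds have made 19% of their change in bond order on average, and the calculation has a synchronicity of 0.83 at the transition state.

And the triple bonds? Here you find a bond order of 2.30 for C6-N8 at the transition state and a bond order of 2.60 for N1-C2.

Where between reactants and product does this structure lie? The transition state is early.

What about the charges? Follow partner A through S4, which has a charge of -0.11 e on S4 at the reactant end of the path and then a charge of 0.04 e on S4 at the transition state. Follow partner B through N1, which has a charge of -0.20 e on N1 at the reactant end of the path and then a charge of -0.27 e on N1 at the transition state.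

Now we turn to energies, and here is the convention: unless something else is named, an energy here is a free energy (harmonic, 1 M) at ωB97M-V/def2-TZVP on geometries from B3LYP-D3(BJ)/def2-SVP in the gas phase and a barrier is counted from the separated molecules.

What does the bending cost? The electronic distortion energy of partner A at B3LYP-D3(BJ)/def2-SVP in the gas phase, 12.2 kcal/mol, is larger than that of partner B, 7.1 kcal/mol. Beside those two costs stands an electronic interaction energy of -22.5 kcal/mol between the two distorted partners at the transition state at B3LYP-D3(BJ)/def2-SVP in the gas phase.

How high is the climb? The calculation gives a barrier of 10.5 kcal/mol in free energy (harmonic, 1 M) above the separated molecules at ωB97M-V/def2-TZVP//B3LYP-D3(BJ)/def2-SVP in the gas phase.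

And where does the step end? It ends with a -53.7 kcal/mol reaction energy in free energy (harmonic, 1 M) between the separate, relaxed molecules of the two sides at ωB97M-V/def2-TZVP//B3LYP-D3(BJ)/def2-SVP in the gas phase.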